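We begin with what the forecaster could see: the structures, the bonds that change, the level and the medium. It could see no number of the calculation, neither a length nor an energy. Let us put on the board what it had, `C[C:5](=[O:2])[N:3](C)[Si:7](C)(C)c1cccnc1>>C/[C:5]([O:2][Si:7](C)(C)c1cccnc1)=[N:3]\C`.

As drawn, from left to right, this step is a 1,3-shift of a silyl group from nitrogen to oxygen.

Reading the drawing from left to right, we find Si7 bonded to N3 on the left and to O2 on the right. Si7 carries two methyl groups and a pyridine ring throughout. N3 bears a methyl group, and C5 bears another. Si7-N3 breaks and Si7-O2 forms. C5-O2 drops to a single bond and N3-C5 rises to a double bond. Both sides hold the same atoms, and nothing leaves the molecule.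

Now we follow the forecaster through its reasoning. The forecaster pictured silicon swinging from nitrogen to oxygen across the amide unit. Silicon should be roughly pentacoordinate at the saddle point, with the two migrating bonds in something like axial positions. The forecaster reasoned that the pyridine ring should make silicon a little more electrophilic than a plain alkyl group would. The forecaster argued that the carbonyl oxygen should be a good donor toward silicon. The nitrogen lone pair should be easy to release. The forecaster inferred a figure for the barrier from these points. The forecaster assumed that the isomer with silicon on oxygen should be somewhat less stable than the one with silicon on nitrogen. The step should then be mildly uphill. The forecaster concluded that the transition state would be late. The forecaster expected Si7-N3 to be stretched beyond its normal length there, and it guessed a length for Si7-O2 too.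

Now we turn to the calculation, and we need a convention for the energies. Barriers are counted from the minimum at the reactant end of the path; unless something else is named they are given in electronic energy, in the gas phase, at ωB97M-V/def2-TZVP//B3LYP-D3(BJ)/def2-SVP. One question about the medium can go on the board straight away. Going from the gas phase to the SMD (solvation model based on density) continuum model of acetonitrile at B3LYP-D3(BJ)/def2-SVP, in electronic energy, moves the barrier, counted from the reactant at its lowest located minimum, by 0.2 kcal/mol, which counts as about the same. Going from the gas phase to the SMD (solvation model based on density) continuum model of toluene at B3LYP-D3(BJ)/def2-SVP, in electronic energy, moves the barrier, counted from the reactant at its lowest located minimum, by 0.1 kcal/mol, which counts as about the same. Now the heights themselves. On the geometries optimised at B3LYP-D3(BJ)/def2-SVP, the saddle point's and those of the minima on both sides, the barrier in electronic energy above the minimum at the reactant end of the path in the gas phase comes to 16.6 kcal/mol at B3LYP-D3(BJ)/def2-SVP, 15.0 kcal/mol at B3LYP/6-31G(d), 16.2 kcal/mol at B3LYP-D3(BJ)/def2-TZVP, 17.6 kcal/mol at M06-2X/6-311+G(d,p) and 14.6 kcal/mol at ωB97M-V/def2-TZVP. The blind forecast of 22.0 kcal/mol for the barrier in electronic energy above the minimum at the reactant end of the path at ωB97M-V/def2-TZVP//B3LYP-D3(BJ)/def2-SVP in the gas phase was 7.4 kcal/mol too high. Next comes a reaction energy of 2.6 kcal/mol in electronic energy between the minima at the two ends of the path at ωB97M-V/def2-TZVP//B3LYP-D3(BJ)/def2-SVP in the gas phase.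

Let us look at the geometry, taking the nitrogen side to begin with. The breaking bond opens with Si7-N3 measuring 1.81 Å at the reactant end of the path, and the transition state has Si7-N3 measuring 2.04 Å at the transition state. The forecast of 2.12 Å for Si7-N3 was 0.08 Å too long, which counts as a hit. On the oxygen side, the transition state has Si7-O2 measuring 1.95 Å. The forecast of 1.92 Å for Si7-O2 was 0.03 Å too short, which counts as a hit. The path ends with Si7-O2 measuring 1.72 Å at the product end of the path.

Now the electrons, with a word on terms: by bond order is meant the Wiberg bond order in the IAO basis, by charge the IAO charge, at B3LYP-D3(BJ)/def2-SVP. We take the charges atom by atom, each beside its reactant value. For silicon we have 1.17 e on Si7 at the reactant end of the path and 1.20 e on Si7 at the transition state. For nitrogen we have -0.43 e on N3 at the reactant end of the path and -0.35 e on N3 at the transition state. For oxygen we have -0.50 e on O2 at the reactant end of the path and -0.54 e on O2 at the transition state.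

The pair of bonds at silicon shows Si7-O2 with a bond order of 0.44 and Si7-N3 with a bond order of 0.45. Between carbon and its two neighbours stand N3-C5 with a bond order of 1.54 and C5-O2 with a bond order of 1.29. The motion across the saddle point comes with a single imaginary frequency of 140i cm-1. Si7-O2 makes up 51% of the stretching of the two forming and breaking bonds in the imaginary mode, and Si7-N3 makes up 49% of the stretching of the two forming and breaking bonds in the imaginary mode.

How far have the bonds come? Si7-O2 stands at 60% of its change in bond order at the transition state, and Si7-N3 stands at 43% of its change in bond order. The two forming and breaking bonds have made 52% of their change in bond order on average, with a synchronicity of 0.83 at the transition state. The blind forecast that the transition state would be late does not hold: this is a central transition state.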